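`C[Si](C)(C)C[C@@H:8]1[CH:2]=[CH:4][CH2:5][O:3][S@:1]1=O>>C[Si](C)(C)C/[CH:8]=[CH:2]/[CH:4]=[CH2:5].O=[S:1]=[O:3]`

`COC[C@@H:8]1[CH:2]=[CH:4][CH2:5][O:3][S@:1]1=O>>COC/[CH:8]=[CH:2]/[CH:4]=[CH2:5].O=[S:1]=[O:3]`

The two reactions shown share their class: either one, taken from left to right as drawn, is a retro-hetero-Diels-Alder loss of sulfur dioxide from a sultine to a diene.

The single change between the two structures is the group on C8: the (trimethylsilyl)methyl member carries a (trimethylsilyl)methyl group there, and the methoxymethyl member carries a methoxymethyl group. The left-hand side of each reaction holds one molecule, a sultine with a six-membered ring of S1, C8, C2, C4, C5 and O3, and with an exocyclic oxygen doubly bonded to S1. The right-hand side holds two molecules, an open-chain diene and sulfur dioxide. The bond changes are the same for both members. C8-S1 breaks and C5-O3 breaks, and the ring is gone on the right-hand side. C8-C2 rises to a double bond, C4-C5 rises to a double bond, and C2-C4 drops to a single bond. O3-S1 rises to a double bond, giving sulfur dioxide its two oxygens on S1. The changed group is bonded through its methylene carbon to C8, directly on an atom whose bonds change. On the right-hand side the group stands on C8 as a terminus of the diene, and the other terminus, C5, is a methylene end.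

One definition serves both members: right-hand side less left-hand side, taken between the separate, relaxed molecules of the two sides; only the medium changes; the reaction energies stay electronic and at B3LYP-D3(BJ)/def2-SVP; reactants and products keep their gas-phase structures, and the solvent model is applied to these in a single-point calculation; lower means further towards the negative; at 1.0 kcal/mol or less apart, two reaction energies are too close to call. Taken in the gas phase, the reaction energy is 13.3 kcal/mol in the (trimethylsilyl)methyl member's case and 15.2 kcal/mol in the methoxymethyl member's; the difference comes to 1.9 kcal/mol, and the lower value belongs to the (trimethylsilyl)methyl member. In a conductor-like polarizable continuum model of toluene the reaction energy of the (trimethylsilyl)methyl member is 13.6 kcal/mol and that of the methoxymethyl member 15.3 kcal/mol, so that the (trimethylsilyl)methyl member lies 1.7 kcal/mol lower. On paper, the methoxymethyl member's reaction forwards and the (trimethylsilyl)methyl member's backwards add up to an exchange, whose energy is the methoxymethyl member's reaction energy less the (trimethylsilyl)methyl member's. On going from the gas phase to the conductor-like model of toluene the reaction energy of the (trimethylsilyl)methyl member shifts by +0.3 kcal/mol, the one of the methoxymethyl member by +0.1 kcal/mol; the difference reads +1.9 kcal/mol in the gas phase and +1.7 kcal/mol in the conductor-like model of toluene and so changes by 0.2 kcal/mol. In this class, where 240 pairs of 221 reactions are counted, a reaction energy shifts by 0.3 kcal/mol in the median, a difference by 0.2 kcal/mol (sizes only); eight in ten differences change by 0.4 kcal/mol at most; ranking is possible in the gas phase for 132 pairs: in the conductor-like model of toluene the ranking comes out the same in 125, opposite in none, too close to call in 7; this pair is part of that count. On a further pair from this class, no correction is applied: the difference in the gas phase is taken over in the conductor-like model of toluene, and eight times out of ten that misses by 0.4 kcal/mol or less; in 125 of the 132 ranked pairs the lower member stays the same; for a single reaction energy the median shift is 0.3 kcal/mol, above the difference's 0.2 kcal/mol yet under two times that; agreement between the two settings is counted; the accuracy of the continuum model is a separate matter. This pair's own difference changes by 0.2 kcal/mol between the two settings, within the rule's 0.4 kcal/mol; the (trimethylsilyl)methyl member stays the lower member, in the gas phase and in the conductor-like model of toluene.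

How often such an estimate holds was counted on some computed cases of the class; for further cases it may hold less often.

A basis as small as def2-SVP describes oxidised sulfur poorly. On the same geometries the more reliable ωB97M-V/def2-TZVP gives gas-phase reaction energies of +6.3 kcal/mol for the (trimethylsilyl)methyl member and +8.7 kcal/mol for the methoxymethyl member.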